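In `N[CH:6]1[C:4](=O)[CH2:3][CH2:9]1` four carbons make up a ring. C6 carries the amino group. Its neighbour C4 is the carbonyl carbon. C3 and C9 are the two methylene carbons: C3 is joined to C4, and C9 is joined to C6.

What has to happen for this ring to give `N[CH:6]=[CH2:9]` and `O=[C:4]=[CH2:3]`? Two ring bonds on opposite sides go. C6-C4 breaks, and C3-C9 breaks. The two ring bonds that stay hold the fragments: C6-C9 rises to a double bond in the fragment that keeps the amino group, and C3-C4 rises to a double bond in the fragment that keeps the carbonyl oxygen. At the saddle point the reacting atoms C6, C4, C3 and C9 form a ring of four atoms.

How high does the molecule have to climb to reach that saddle point, and how does the answer depend on the level that is asked? An energy needs its convention at this point: the level is B3LYP-D3(BJ)/def2-SVP in the gas phase and the energies are given in electronic energy, unless something else is named; a barrier is counted from the minimum at the reactant end of the path. The saddle point and the minima on both sides of it were optimised at that level, and every other level is a single point on those geometries.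

What does it do to the barrier to leave out the correction term in the level's name and keep everything else? The calculation finds that, set against B3LYP-D3(BJ)/def2-SVP, B3LYP/def2-SVP//B3LYP-D3(BJ)/def2-SVP moves the barrier, counted from the minimum at the reactant end of the path, by 0.7 kcal/mol, which counts as about the same, both in electronic energy in the gas phase.

What does the step to the third level do, the one whose name shares nothing with that of the geometries? Here the calculation finds that, set against B3LYP-D3(BJ)/def2-SVP, M06-2X/def2-TZVP//B3LYP-D3(BJ)/def2-SVP raises the barrier, counted from the minimum at the reactant end of the path, by 2.6 kcal/mol, both in electronic energy in the gas phase.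

Where do the barriers themselves stand, taken in the same order of levels? According to the calculation, the barrier in electronic energy above the minimum at the reactant end of the path in the gas phase, always with the saddle point and the minima on both sides as optimised at B3LYP-D3(BJ)/def2-SVP, comes to 50.0 kcal/mol at B3LYP-D3(BJ)/def2-SVP, 50.7 kcal/mol at B3LYP/def2-SVP and 52.6 kcal/mol at M06-2X/def2-TZVP.

What is left is the energy between the two ends of the path. For the geometry's own level the calculation gives a reaction energy of 15.9 kcal/mol in electronic energy between the minima at the two ends of the path at B3LYP-D3(BJ)/def2-SVP in the gas phase. The second level in the order gives a reaction energy of 14.8 kcal/mol in electronic energy between the minima at the two ends of the path at B3LYP/def2-SVP//B3LYP-D3(BJ)/def2-SVP in the gas phase. The third level gives a reaction energy of 15.7 kcal/mol in electronic energy between the minima at the two ends of the path at M06-2X/def2-TZVP//B3LYP-D3(BJ)/def2-SVP in the gas phase.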